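How high is the barrier for this step, and how close did a forecast from the structures alone come?

Let us begin with what the forecaster could see, and what not. It saw the structures, the bonds that change, the level, the medium and what was asked, and it saw no number of the calculation. You can stand in the same place, so here is the step as drawn: `C[S@:8](=[O:1])[S:7][CH2:3]c1cccc([N+](=O)[O-])c1>>C[S:8][OH:1].O=[N+]([O-])c1cccc([CH:3]=[S:7])c1`. As drawn, from left to right, this step is a syn elimination of a thiosulfinate over five centres, giving a thiocarbonyl compound and a sulfenic acid.

Read the left side slowly with me. S8 carries a methyl group and a doubly bonded oxygen, O1, and it is joined by a single bond to S7. S7 is joined to C3, and C3 carries H3, a second hydrogen and a benzene ring with a nitro group in the meta position. Now read across to the right side. H3-O1 forms, H3-C3 breaks and S7-S8 breaks. C3-S7 rises to a double bond and S8-O1 drops to a single bond. At the transition state the reacting atoms form a ring of five atoms.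

Now follow the forecaster's thinking. It reasoned that O1 would reach over and pull off H3 as S7-S8 split. The forecaster thought that the meta nitro group would make H3 more acidic. The forecaster judged that the weak sulfur-sulfur bond would cost little to break. The forecaster argued that the thiocarbonyl product would be a poor pi system and that the step should be noticeably uphill. It assumed that the nitro group and the weak sulfur-sulfur bond would take only slightly off the barrier of a cyclic elimination. The forecaster concluded that an uphill step should have a late transition state. It expected H3-C3 to be stretched well past its normal length and H3-O1 to be close to its final value.

Now we can open the calculation, beginning with the bond that loses its hydrogen. The reactant geometry has an H3-C3 distance of 1.11 Å at the reactant end of the path. The optimised saddle point has an H3-C3 distance of 1.37 Å at the transition state. The forecast of 1.38 Å for H3-C3 is 0.01 Å longer than the calculated value and counts as a hit.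

Cross over to the oxygen side of the moving hydrogen. At the saddle point the calculation has an H3-O1 distance of 1.23 Å. The forecast of 1.28 Å for H3-O1 is 0.05 Å longer than the calculated value and counts as a hit. The other end of the path has an H3-O1 distance of 0.98 Å at the product end of the path.

The sulfur-sulfur link comes next. Its path opens with an S7-S8 distance of 2.25 Å at the reactant end of the path and reaches an S7-S8 distance of 2.54 Å at the transition state.

Distances alone give an incomplete account of how far each bond has come, and for that we need one more measure: by bond order is meant the Wiberg bond order in the IAO basis, by charge the IAO charge, at B3LYP-D3(BJ)/def2-SVP. The saddle point carries a bond order of 0.45 for H3-O1 at the transition state and a bond order of 0.43 for H3-C3. Beside these stands a bond order of 0.46 for S7-S8. The bond order of H3-C3 at the transition state, 0.43, and that of S7-S8, 0.46, are about the same. The bonds between the heavy atoms carry a bond order of 1.30 for C3-S7 at the transition state and a bond order of 1.11 for S8-O1.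

Now turn those values into progress. H3-O1 has covered 53% of the way to its product bond order. H3-C3 has covered 55% of the way to its product bond order. S7-S8 has covered 46% of the way to its product bond order. The three forming and breaking bonds have made 51% of their change in bond order on average. The blind forecast that the transition state would be late does not hold: the transition state is central. At the transition state, H3-C3 and H3-O1 are about equally far along. Along the path H3-C3 and H3-O1 change together, and the saddle point has a synchronicity of 0.95 at the transition state. The path runs in one stage.

Charges are worth a glance, each atom beside its own starting value. The oxygen has -0.79 e on O1 at the reactant end of the path and then -0.65 e on O1 at the transition state. The sulfur bearing it has 0.96 e on S8 at the reactant end of the path and then 0.73 e on S8 at the transition state.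

That leaves your question of height. One convention comes before any energy: energies are given in electronic energy at ωB97M-V/def2-TZVP//B3LYP-D3(BJ)/def2-SVP in the gas phase, unless something else is named, and a barrier is counted from the minimum at the reactant end of the path. The whole step carries a reaction energy of 14.6 kcal/mol in electronic energy between the minima at the two ends of the path at ωB97M-V/def2-TZVP//B3LYP-D3(BJ)/def2-SVP in the gas phase. The climb itself comes out as a barrier in electronic energy above the minimum at the reactant end of the path at ωB97M-V/def2-TZVP//B3LYP-D3(BJ)/def2-SVP in the gas phase that comes to 23.0 kcal/mol. The blind forecast of 32.0 kcal/mol for the barrier in electronic energy above the minimum at the reactant end of the path at ωB97M-V/def2-TZVP//B3LYP-D3(BJ)/def2-SVP in the gas phase lies 9.0 kcal/mol over the calculated value.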